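Look at what sits on the reacting carbons in this step: `Fc1c(F)c(F)c([C@@H:5]2[CH:9]=[CH:2][CH2:6]2)c(F)c1F>>Fc1c(F)c(F)c(/[CH:5]=[CH:9]/[CH:2]=[CH2:6])c(F)c1F`. What does C5 carry? A hydrogen and a pentafluorophenyl group, which is a benzene ring with fluorine on each of its five free positions. And what stands next to C5? On one side you have that aryl ring, where both carbons flanking the point of attachment bear fluorine. On the other sides you have C9 and C6, the two ring neighbours of C5. C6 carries two hydrogens, a plain methylene carbon. C9 and C2 carry one hydrogen each, and the drawing joins them by a double bond. The aryl group is the one substituent in the whole reacting unit; every other position on these carbons holds hydrogen.

What are the two molecules, then? The one on the left is a cyclobutene: four carbons in a ring, one double bond in that ring, and the aryl group on a saturated ring carbon. The one on the right is an open chain of the same four carbons, a butadiene with the aryl group on one end and a methylene group on the other. Read along the chain and you meet C5, C9, C2 and C6, in that order.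

The step drawn here, read from left to right, is an electrocyclic ring opening of a cyclobutene.

What has to change between the two drawings? Take the bonds one at a time. C5-C6 breaks, and this is the single bond that joined the aryl-bearing carbon to the methylene carbon. C5-C9 rises to a double bond. C2-C6 rises to a double bond. C9-C2 drops to a single bond. Does anything enter or leave? Nothing does: the two molecules are isomers, and the five carbon-fluorine bonds stand in both drawings. What becomes of C5 itself? In the reactant it is a stereocentre with four different groups: hydrogen, the aryl ring, C9 and C6. In the product it is a carbon of a double bond, still holding its hydrogen and the aryl ring, and the aryl ring and the rest of the chain are drawn trans across C5-C9.

A bond's progress is the share made of its change in Wiberg bond order from end to end of the path; the energies, electronic, in the gas phase, at B3LYP-D3(BJ)/def2-SVP, count from the minimum at the reactant end of the path. The barrier comes to 28.2 kcal/mol, the reaction energy to -13.5 kcal/mol. At the saddle point C5-C6 measures 2.14 Å (bond order 0.58). The 210 steps of its class, computed alike, have a median of 45% for how far the breaking bond has come at the saddle point, and eight of ten lie between 41% and 49%; here it is 44%: this step lies inside that span. Cut in two at their median reaction energy, -9.5 kcal/mol, these steps part so: the more downhill half has its saddle points at a median of 46%, the other half at 43%: 3 points apart, the more downhill half the further along, but step by step no tie bears it out (a correlation of +0.08 between reaction energy and progress): in this class the two halves do not part clearly; this step is of the more downhill half. Over 87 classes computed alike the classes' saddle points lie at a median of 27% in the most downhill third of the classes, by their median reaction energies (-107.9 kcal/mol to -31.5 kcal/mol), of 39% in the middle third and of 51% in the third at the uphill end (-9.5 kcal/mol to +39.7 kcal/mol); this step's class, at -9.5 kcal/mol, stands in the last third; for related steps textbooks know this direction, the more downhill the earlier the saddle point, as the Hammond postulate; inside this step's own class, as said, the halves do not show it. Eight of ten or more of the steps of this step's class keep within 4 points of its median; allow for as much on a next step of the class.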